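`N#C[C:9]1=[CH:8]C[CH:4]=[CH:3]1.O=[N+]([O-])[C:1]#[C:6]C(F)(F)F>>N#C[C:9]1=[CH:3][C@@H:4]2C[C@H:8]1[C:1]([N+](=O)[O-])=[C:6]2C(F)(F)F`

`Cl[C:9]1=[CH:8]C[CH:4]=[CH:3]1.O=[N+]([O-])[C:1]#[C:6]C(F)(F)F>>O=[N+]([O-])[C:1]1=[C:6](C(F)(F)F)[C@H:4]2C[C@@H:8]1[C:9](Cl)=[CH:3]2`

The two reactions drawn here belong to one class: read from left to right, each is a Diels-Alder reaction with an alkyne as the dienophile.

The dienophile is the same in the cyano member and in the chloro member: an alkyne whose carbon C1 carries a nitro group and whose carbon C6 carries a trifluoromethyl group. The diene frame is shared as well. It is a cyclopentadiene in which C8-C9 and C3-C4 are the two double bonds, C9-C3 is the single bond between them, and a methylene carbon links C8 to C4 to close the five-membered ring. The same two bonds form in both reactions: C8-C1 and C4-C6, each joining one end of the diene to one alkyne carbon. No bond breaks as drawn. C8-C9 and C3-C4 drop to single bonds, C9-C3 rises to a double bond, and C1-C6 drops from a triple to a double bond. The one group that is changed sits on C9: a cyano group in the cyano member, a chlorine atom in the chloro member. C9 is an inner carbon of the diene. It forms no new bond to the alkyne, and it stands next to C8, which does. Each product is a substituted norbornadiene with C4 and C8 as bridgeheads and the methylene carbon as the one-atom bridge. The double bonds C9-C3 and C1-C6 lie in the two two-atom bridges. In both products, the changed group on C9 and the nitro group on C1 stand on carbons attached to C8.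

One set of geometries, from B3LYP-D3(BJ)/def2-SVP, serves both levels; the numbers compared are electronic energies in the gas phase; either member's barrier starts from the separated molecules; two barriers that lie 1.0 kcal/mol or less apart count as too close to call.

At M06-2X/def2-TZVP the barrier is 7.1 kcal/mol for the cyano member and 4.8 kcal/mol for the chloro member; the chloro member's is the lower by 2.3 kcal/mol.

The barriers at ωB97M-V/def2-TZVP are 6.7 kcal/mol for the cyano member and 4.5 kcal/mol for the chloro member; the chloro member's is the lower by 2.2 kcal/mol.

With the change of level the cyano member's barrier moves by -0.4 kcal/mol and the chloro member's by -0.3 kcal/mol; the gap between the two, counted as the chloro member's barrier less the cyano member's, changes from -2.3 kcal/mol to -2.2 kcal/mol, by 0.1 kcal/mol.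

With 107 pairs of 150 reactions of this class counted, the same change of level moves a barrier by 0.3 kcal/mol in the median and a pair's gap by 0.2 kcal/mol, sizes without sign; eight of ten gaps move by 0.3 kcal/mol or less; where the gap is called at M06-2X/def2-TZVP, in 65 pairs, the order holds at ωB97M-V/def2-TZVP in 62, turns in none and is too close to call in 3; this pair is among those counted.

As for a further pair of this class, the gap at M06-2X/def2-TZVP carries over to ωB97M-V/def2-TZVP as it is, within 0.3 kcal/mol in eight cases of ten; the barriers themselves move somewhat further: 0.3 kcal/mol in the median against 0.2 kcal/mol, less than twice as far; these numbers are on the change of level alone, not on how true either level is.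

This pair's own move of the gap, 0.1 kcal/mol, lies within the 0.3 kcal/mol that covers eight cases of ten; and the order stands: the lower barrier is the chloro member's at M06-2X/def2-TZVP and at ωB97M-V/def2-TZVP.

How often such an estimate holds was counted on some computed cases of the class; for further cases it may hold less often.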